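Start with what the drawings show. The diene `[CH2:5]=[CH:2][C:3](=[CH2:7])OC` carries a methoxy group on C3, an inner carbon; its ends C5 and C7 are both plain methylene carbons. The partner `O=C/[CH:4]=[CH:8]/Cl` has the formyl group on C4 and the chlorine on C8, on opposite sides of the C8-C4 double bond. With labels the whole step is `CO[C:3]([CH:2]=[CH2:5])=[CH2:7].O=C/[CH:4]=[CH:8]/Cl>>CO[C:3]1=[CH:2][CH2:5][C@@H:8](Cl)[C@H:4](C=O)[CH2:7]1`.

Bookkeeping from the drawn structures: C5-C8 forms and C7-C4 forms, so two new bonds join the molecules. C5-C2 drops to a single bond, C3-C7 drops to a single bond, C8-C4 drops to a single bond, and C2-C3 rises to a double bond. The product `CO[C:3]1=[CH:2][CH2:5][C@@H:8](Cl)[C@H:4](C=O)[CH2:7]1` is a cyclohexene with the methoxy group still on C3, and chlorine and formyl on neighbouring ring carbons.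

At the saddle point the reacting atoms form a ring of six, the diene is s-cis, and the approach is exo. All geometries, the saddle point and the minima on both sides, were optimised at B3LYP-D3(BJ)/def2-SVP in the gas phase; each other level is a single point on these geometries.

Questions to keep open. How high is the barrier at the geometry's own level? What do the other levels give for it? Which way, and by how much, does each differ from the starting value?

Convention for these notes: unless something else is named, an energy here is an electronic energy at B3LYP-D3(BJ)/def2-SVP in the gas phase, and a barrier is counted from the separated molecules.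

For the barriers, on the geometries optimised at B3LYP-D3(BJ)/def2-SVP, the saddle point's and those of the minima on both sides, the barrier in electronic energy above the separated molecules in the gas phase comes to 13.7 kcal/mol at B3LYP-D3(BJ)/def2-SVP, 17.8 kcal/mol at B3LYP-D3(BJ)/def2-TZVP, 18.1 kcal/mol at M06-2X/6-311+G(d,p) and 22.0 kcal/mol at ωB97X-D/def2-TZVP.

Reaction energies next. The geometry's own level yields a reaction energy of -47.0 kcal/mol in electronic energy between the separate, relaxed molecules of the two sides at B3LYP-D3(BJ)/def2-SVP in the gas phase. Then comes a reaction energy of -38.4 kcal/mol in electronic energy between the separate, relaxed molecules of the two sides at B3LYP-D3(BJ)/def2-TZVP//B3LYP-D3(BJ)/def2-SVP in the gas phase. The next level has a reaction energy of -48.8 kcal/mol in electronic energy between the separate, relaxed molecules of the two sides at M06-2X/6-311+G(d,p)//B3LYP-D3(BJ)/def2-SVP in the gas phase. The remaining one has a reaction energy of -46.0 kcal/mol in electronic energy between the separate, relaxed molecules of the two sides at ωB97X-D/def2-TZVP//B3LYP-D3(BJ)/def2-SVP in the gas phase.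

Now the shifts of the barrier, same order of levels. In electronic energy in the gas phase, the change from B3LYP-D3(BJ)/def2-SVP to B3LYP-D3(BJ)/def2-TZVP//B3LYP-D3(BJ)/def2-SVP raises the barrier, counted from the separated molecules, by 4.1 kcal/mol. In electronic energy in the gas phase, the change from B3LYP-D3(BJ)/def2-SVP to M06-2X/6-311+G(d,p)//B3LYP-D3(BJ)/def2-SVP raises the barrier, counted from the separated molecules, by 4.3 kcal/mol. In electronic energy in the gas phase, the change from B3LYP-D3(BJ)/def2-SVP to ωB97X-D/def2-TZVP//B3LYP-D3(BJ)/def2-SVP raises the barrier, counted from the separated molecules, by 8.3 kcal/mol.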